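`Cl[C:4]([CH:8]=[CH2:3])=[CH2:1].Fc1ccc(C[CH:9]=[O:7])cc1`

We have two new bonds to make, C1-C9 and C3-O7, and the step on the board is `Cl[C:4]([CH:8]=[CH2:3])=[CH2:1].Fc1ccc(C[CH:9]=[O:7])cc1>>Fc1ccc(C[C@@H:9]2[CH2:1][C:4](Cl)=[CH:8][CH2:3][O:7]2)cc1`. Nothing drawn here comes apart entirely; the remaining changes are changes of bond order. C9-O7 drops to a single bond. C1-C4 and C8-C3 each drop to a single bond, and C4-C8 rises to a double bond. The chlorine stays on C4, and the fluorinated benzyl group stays on C9. In the drawn product, C9, C1, C4, C8, C3 and O7 make up a six-membered ring. The step drawn here, read from left to right, is a hetero-Diels-Alder reaction of a diene with a heterodienophile.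

At the saddle point the reacting atoms form a ring of six atoms, and the shape is exo. We locate that saddle point and the minima on both sides at B3LYP-D3(BJ)/def2-SVP, and every other level here is a single point on those structures. That leaves us with some open questions. What does the dispersion term do to the barrier of this one saddle point? What does each other level do to it? How high is the barrier at each level, and what is the reaction energy at each? Before any number goes up, we fix our convention. The level is B3LYP-D3(BJ)/def2-SVP in the gas phase, the energies are given in electronic energy and a barrier is counted from the separated molecules, unless something else is named.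

We take the shifts first, and the dispersion term opens the series. At B3LYP-D3(BJ)/def2-SVP, in electronic energy, the D3(BJ) dispersion term lowers the barrier, counted from the separated molecules, by 9.2 kcal/mol. Next on the board is a second functional with the same basis set: in electronic energy in the gas phase, the change from B3LYP-D3(BJ)/def2-SVP to PBE0-D3(BJ)/def2-SVP//B3LYP-D3(BJ)/def2-SVP lowers the barrier, counted from the separated molecules, by 2.0 kcal/mol. Then we keep that second functional and change its basis set: in electronic energy in the gas phase, the change from B3LYP-D3(BJ)/def2-SVP to PBE0-D3(BJ)/def2-TZVP//B3LYP-D3(BJ)/def2-SVP raises the barrier, counted from the separated molecules, by 1.1 kcal/mol. The remaining level brings a third functional and another basis set: in electronic energy in the gas phase, the change from B3LYP-D3(BJ)/def2-SVP to M06-2X/6-311+G(d,p)//B3LYP-D3(BJ)/def2-SVP raises the barrier, counted from the separated molecules, by 4.9 kcal/mol.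

Now we write down the barriers themselves, in the same order. Our optimised structures yield a barrier of 17.4 kcal/mol at B3LYP-D3(BJ)/def2-SVP in the gas phase, in electronic energy, above the separated molecules. With the dispersion term removed, the computed value is a barrier of 26.6 kcal/mol at B3LYP/def2-SVP//B3LYP-D3(BJ)/def2-SVP in the gas phase, in electronic energy, above the separated molecules. For the second functional we write a barrier of 15.4 kcal/mol at PBE0-D3(BJ)/def2-SVP//B3LYP-D3(BJ)/def2-SVP in the gas phase, in electronic energy, above the separated molecules. On its second basis set, that functional comes to a barrier of 18.5 kcal/mol at PBE0-D3(BJ)/def2-TZVP//B3LYP-D3(BJ)/def2-SVP in the gas phase, in electronic energy, above the separated molecules. The third functional completes the row with a barrier of 22.3 kcal/mol at M06-2X/6-311+G(d,p)//B3LYP-D3(BJ)/def2-SVP in the gas phase, in electronic energy, above the separated molecules.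

The product side gets a row of its own, again in the same order. Our starting level yields a reaction energy of -29.6 kcal/mol at B3LYP-D3(BJ)/def2-SVP in the gas phase, in electronic energy, between the separate, relaxed molecules of the two sides. With the dispersion term removed, we write a reaction energy of -22.7 kcal/mol at B3LYP/def2-SVP//B3LYP-D3(BJ)/def2-SVP in the gas phase, in electronic energy, between the separate, relaxed molecules of the two sides. The second functional comes to a reaction energy of -38.2 kcal/mol at PBE0-D3(BJ)/def2-SVP//B3LYP-D3(BJ)/def2-SVP in the gas phase, in electronic energy, between the separate, relaxed molecules of the two sides. Its second basis set brings a reaction energy of -32.6 kcal/mol at PBE0-D3(BJ)/def2-TZVP//B3LYP-D3(BJ)/def2-SVP in the gas phase, in electronic energy, between the separate, relaxed molecules of the two sides. The third functional closes the row with a reaction energy of -30.7 kcal/mol at M06-2X/6-311+G(d,p)//B3LYP-D3(BJ)/def2-SVP in the gas phase, in electronic energy, between the separate, relaxed molecules of the two sides.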